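`CCOC(=O)[C:8]1=[CH:1][N:9](C)[C:6](=[O:2])[C:4]1=[O:10]`

The forecaster thought at once of C6, the carbon bound to N9, C4 and O2. The step as drawn is `CCOC(=O)[C:8]1=[CH:1][N:9](C)[C:6](=[O:2])[C:4]1=[O:10]>>CCOC(=O)[C:8](/[CH:1]=[N:9]/C)=[C:4]=[O:10].[C-:6]#[O+:2]`. As drawn, from left to right, this step is a loss of carbon monoxide from a pyrrole-2,3-dione to an imidoylketene.

The ring has five atoms: N9, C6, C4, C8 and C1. N9 bears a methyl group, C8 bears the ethyl ester, and C4 and C6 are both carbonyl carbons joined directly to each other. Two bonds break, N9-C6 and C6-C4, and C6 leaves with O2 as carbon monoxide. C8-C1 drops to a single bond, while N9-C1 and C4-C8 each rise to a double bond and C6-O2 rises to a triple bond. The chain left behind holds an imine at N9 and C1 and a ketene at C4 and O10.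

The forecaster argued that two carbonyl carbons joined directly would repel each other. It reasoned that the ketene forming on C4 would compensate for the breaking of C6-C4. The forecaster concluded that C6-C4 should be the weak link. It thought that the lone pair of N9 would donate into the C6 carbonyl. It inferred that N9-C6 would have partial double-bond character and would resist stretching. The forecaster pictured C6-C4 as strongly stretched at the saddle point and N9-C6 as elongated to a lesser extent. For the barrier, the forecaster thought that the conjugation of ester, ketene and imine in the product should help. It assumed that the products would lie above the reactant in electronic energy. It reasoned that both bonds would be only partly broken at the saddle point and that ketene and imine would be still unfinished. The forecaster concluded that the transition state should be central.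

Now to the calculation: here the level is ωB97M-V/def2-TZVP//B3LYP-D3(BJ)/def2-SVP in the gas phase, energies are told in electronic energy and a barrier is measured from the reactant at its lowest located minimum, save where something else is named. The climb over the saddle point comes out as a barrier of 38.2 kcal/mol at ωB97M-V/def2-TZVP//B3LYP-D3(BJ)/def2-SVP in the gas phase, in electronic energy, above the reactant at its lowest located minimum. The blind forecast of 32.0 kcal/mol for the barrier in electronic energy above the reactant at its lowest located minimum at ωB97M-V/def2-TZVP//B3LYP-D3(BJ)/def2-SVP in the gas phase came out 6.2 kcal/mol too low. The whole step comes with a 25.0 kcal/mol reaction energy at ωB97M-V/def2-TZVP//B3LYP-D3(BJ)/def2-SVP in the gas phase, in electronic energy, between the separate, relaxed molecules of the two sides.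

What of the geometry? The ring bond to nitrogen shows an N9-C6 distance of 1.40 Å at the reactant end of the path and then an N9-C6 distance of 2.11 Å at the transition state. The forecast of 1.66 Å for N9-C6 came out 0.45 Å too short. For the bond between the two carbonyl carbons, the same two points of the path give a C6-C4 distance of 1.58 Å at the reactant end of the path and then a C6-C4 distance of 2.24 Å at the transition state. The forecast of 2.05 Å for C6-C4 came out 0.19 Å too short.

How far have the bonds come at the saddle point? The bond orders are of Wiberg's kind, in the IAO basis and the charges are IAO charges, at B3LYP-D3(BJ)/def2-SVP. The path runs in one stage. The bond order of N9-C6 at the transition state, 0.30, and that of C6-C4, 0.26, are about the same. In the chain that stays, the optimised structure has a bond order of 1.77 for N9-C1 at the transition state, a bond order of 1.41 for C4-C8 and a bond order of 1.12 for C8-C1. The two carbonyl ends carry a bond order of 2.34 for C6-O2 and a bond order of 2.03 for C4-O10. The two breaking bonds have made 72% of their change in bond order on average, with a synchronicity of 0.97 at the transition state. The blind forecast that the transition state would be central does not hold: the saddle point is late.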